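In the reactant `[H]/[N:8]=[N:9]/[C:4](=C)[C:7](=C)O` the carbon C4 carries three things: a terminal methylene group, the diazene nitrogen N9, and the carbon C7. C7 in turn bears a hydroxyl group and a methylene group of its own, and N9 is doubly bonded to N8, which holds the only hydrogen on nitrogen. In the product `[H]/[N:8]=[N+:9](/[C-:4]=C)[C:7](=C)O` the hydroxy-substituted vinyl unit stands on nitrogen. C7-N9 forms and C7-C4 breaks, so the group built on C7 passes from C4 to the neighbouring N9. As drawn, the product has a formal positive charge on N9 and a formal negative charge on C4, where the reactant has no formal charges at all. N8 keeps its hydrogen and its drawn double bond to N9.

At the saddle point C4, C7 and N9 form a ring of three atoms, and N8 lies outside that ring. The saddle point and the minima on both sides of it were optimised at B3LYP-D3(BJ)/def2-SVP; each further level enters as a single point on those structures.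

Two questions are open. How high is the barrier for moving C7 across the ring of three atoms? And how far does the answer depend on the level that is asked?

A word on convention comes next: unless something else is named, an energy here is an electronic energy at B3LYP-D3(BJ)/def2-SVP in the gas phase, and a barrier is counted from the minimum at the reactant end of the path. For the climb to the saddle point the geometry's own level gives a barrier of 77.2 kcal/mol in electronic energy above the minimum at the reactant end of the path at B3LYP-D3(BJ)/def2-SVP in the gas phase. The product end of the path is described by a reaction energy in electronic energy between the minima at the two ends of the path at B3LYP-D3(BJ)/def2-SVP in the gas phase that comes to 46.8 kcal/mol.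

The next level to consider keeps the basis set and leaves out the dispersion term. It yields a barrier of 76.4 kcal/mol in electronic energy above the minimum at the reactant end of the path at B3LYP/def2-SVP//B3LYP-D3(BJ)/def2-SVP in the gas phase. As for the shift, set against B3LYP-D3(BJ)/def2-SVP, B3LYP/def2-SVP//B3LYP-D3(BJ)/def2-SVP moves the barrier, counted from the minimum at the reactant end of the path, by 0.8 kcal/mol, which counts as about the same, both in electronic energy in the gas phase. For the two ends of the path the calculation finds a reaction energy in electronic energy between the minima at the two ends of the path at B3LYP/def2-SVP//B3LYP-D3(BJ)/def2-SVP in the gas phase that comes to 46.5 kcal/mol.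

One further single point remains to be considered. Here the saddle point corresponds to a barrier of 81.8 kcal/mol in electronic energy above the minimum at the reactant end of the path at M06-2X/def2-TZVP//B3LYP-D3(BJ)/def2-SVP in the gas phase. The charge-separated product is reached with a reaction energy in electronic energy between the minima at the two ends of the path at M06-2X/def2-TZVP//B3LYP-D3(BJ)/def2-SVP in the gas phase that comes to 51.0 kcal/mol. For the barrier, set against B3LYP-D3(BJ)/def2-SVP, M06-2X/def2-TZVP//B3LYP-D3(BJ)/def2-SVP raises the barrier, counted from the minimum at the reactant end of the path, by 4.6 kcal/mol, both in electronic energy in the gas phase.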